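In `C[C:8](=[CH2:7])[C:4](F)=[CH2:2].CCOC[CH:5]=[O:3]>>CCOC[C@H:5]1[CH2:7][C:8](C)=[C:4](F)[CH2:2][O:3]1`, a methyl group sits on C8 and a fluorine on C4, while the end carbons C7 and C2 carry only hydrogen. An ethoxymethyl group sits on the aldehyde carbon C5, which is doubly bonded to O3. As drawn, from left to right, this step is a hetero-Diels-Alder reaction of a diene with a heterodienophile. Two bonds form, C7-C5 and C2-O3, and the product holds a ring of six atoms. C7-C8 drops to a single bond, C4-C2 drops to a single bond, C5-O3 drops to a single bond, and C8-C4 rises to a double bond.

The forecaster judged that carbonyls were less willing dienophiles than alkenes, and that no Lewis acid would assist here. The forecaster reasoned that the methyl group on C8 would raise the reactivity of the diene toward the carbonyl. The fluorine on C4 was expected to make the diene a slightly poorer partner. The neighbouring ether oxygen should make C5 more electrophilic. Two pi bonds would give way to two new single bonds, and the forecaster reasoned that the new carbon-oxygen bond would be strong. The step should clearly release energy, although a carbonyl would give back somewhat less than an alkene.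

This saddle point can be quoted as several different barriers. What follows is electronic energy at ωB97M-V/def2-TZVP on geometries from B3LYP-D3(BJ)/def2-SVP in the gas phase, with each barrier counted from the separated molecules, wherever nothing else is named. On that footing the calculation arrives at a 27.7 kcal/mol barrier above the separated molecules, in electronic energy at ωB97M-V/def2-TZVP//B3LYP-D3(BJ)/def2-SVP in the gas phase. The blind forecast of 27.5 kcal/mol for the barrier in electronic energy above the separated molecules at ωB97M-V/def2-TZVP//B3LYP-D3(BJ)/def2-SVP in the gas phase turned out 0.2 kcal/mol too low, which counts as a hit.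

Zero-point energy enters next and yields a 29.6 kcal/mol barrier above the separated molecules, in electronic energy with zero-point energy at ωB97M-V/def2-TZVP//B3LYP-D3(BJ)/def2-SVP in the gas phase. Enthalpy gives a 28.9 kcal/mol barrier above the separated molecules, in enthalpy at ωB97M-V/def2-TZVP//B3LYP-D3(BJ)/def2-SVP in the gas phase. Free energy brings a 42.6 kcal/mol barrier above the separated molecules, in free energy (harmonic, 1 atm) at ωB97M-V/def2-TZVP//B3LYP-D3(BJ)/def2-SVP in the gas phase. Treating the low modes after Grimme gives a 43.3 kcal/mol barrier above the separated molecules, in free energy (low modes after Grimme, 1 atm) at ωB97M-V/def2-TZVP//B3LYP-D3(BJ)/def2-SVP in the gas phase. For a dissolved species, the standard state of a free energy is the fixed concentration to which that species is referred, where a gas is referred to a fixed pressure. With that reference, the harmonic treatment gives a 40.7 kcal/mol barrier above the separated molecules, in free energy (harmonic, 1 M) at ωB97M-V/def2-TZVP//B3LYP-D3(BJ)/def2-SVP in the gas phase.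

The structures now stay fixed while the electronic treatment changes: on the geometries optimised at B3LYP-D3(BJ)/def2-SVP, the saddle point's and those of the minima on both sides, the barrier in electronic energy above the separated molecules in the gas phase comes to 20.9 kcal/mol at B3LYP-D3(BJ)/def2-SVP, 19.9 kcal/mol at B3LYP-D3(BJ)/6-31G(d), 19.2 kcal/mol at PBE0-D3(BJ)/def2-SVP, 28.3 kcal/mol at ωB97X-D/def2-TZVP and 27.7 kcal/mol at ωB97M-V/def2-TZVP.

Continuum solvent comes last: the barrier, counted from the separated molecules, moves by 0.4 kcal/mol on the way from the gas phase into the SMD (solvation model based on density) continuum model of acetonitrile, at B3LYP-D3(BJ)/def2-SVP, in electronic energy: the two values count as about the same.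

The path closes with a reaction energy that comes to -25.4 kcal/mol between the minima at the two ends of the path, in electronic energy at ωB97M-V/def2-TZVP//B3LYP-D3(BJ)/def2-SVP in the gas phase. The separate molecules give a reaction energy that comes to -27.5 kcal/mol between the separate, relaxed molecules of the two sides, in electronic energy at ωB97M-V/def2-TZVP//B3LYP-D3(BJ)/def2-SVP in the gas phase. The blind forecast of -20.0 kcal/mol for the reaction energy in electronic energy between the separate, relaxed molecules of the two sides at ωB97M-V/def2-TZVP//B3LYP-D3(BJ)/def2-SVP in the gas phase turned out 7.5 kcal/mol too high.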